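How far along its path does the saddle point of the step `O=[C:1]1[CH2:6][C@:7](c2ccccc2F)(C(F)(F)F)[O:5]1>>O=[C:1]=[O:5].Fc1ccccc1[C:7](C(F)(F)F)=[CH2:6]` lie, and where does that stand among the steps of its class?

Two bonds have to break, C6-C1 and C7-O5. No new bond forms between atoms that are unbonded in the reactant. C6-C7 rises to a double bond, and O5-C1 rises to a double bond. The left side is one molecule, `O=C1C[C@](c2ccccc2F)(C(F)(F)F)O1`, and the right side is two molecules, carbon dioxide, `O=C=O`, and an alkene, `C=C(c1ccccc1F)C(F)(F)F`. The step drawn here, read from left to right, is a loss of carbon dioxide from a beta-lactone ([2+2] cycloreversion to an alkene).

The reactant holds a four-membered ring of three carbons and one oxygen. Read around that ring by its labels. C1 is the carbonyl carbon, bonded to C6 and O5 and carrying the carbonyl oxygen outside the ring. C6 is a methylene carbon between C1 and C7. C7 is bonded to C6 and O5, and O5 is the ring oxygen between C7 and C1.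

The groups beyond the ring all stand on one atom. C7 bears a trifluoromethyl group and a phenyl ring with a fluorine ortho to its point of attachment. C7 has no hydrogen and, with four different neighbours, is a stereocentre as drawn. C6, next to it, carries two hydrogens and no other group. C1 carries the carbonyl oxygen and no other group.

Now follow the atoms to the right side. Cutting C6-C1 parts C1 from C6, and cutting C7-O5 parts O5 from C7. C1 leaves with O5 and the carbonyl oxygen as carbon dioxide, where C1 is bonded to those two oxygens and to nothing else. C6 and C7 remain joined in the alkene. C6 is its terminal methylene end, and C7 is its other end, still carrying the trifluoromethyl group and the fluorinated phenyl ring. C7 has three neighbours in the alkene, so the stereocentre is gone. All the bond changes lie among C1, C6, C7 and O5, and both groups on C7 come through as drawn.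

At B3LYP-D3(BJ)/def2-SVP in the gas phase: electronic energies, counted from the minimum at the reactant end of the path; a bond's progress is the share made of its change in Wiberg bond order between the path's two ends. The barrier comes to 35.5 kcal/mol, the reaction energy to -18.1 kcal/mol. The saddle point has C6-C1 at 1.74 Å (bond order 0.61) and C7-O5 at 2.21 Å (bond order 0.16). 59%: so far, on the mean, the two breaking bonds have come at the saddle point; over 142 steps of the class, computed alike, the median is 59%, and the middle eight tenths run from 57% to 60%: this step lies at that median. Up to a reaction energy of -14.7 kcal/mol, their median, these steps make up the more downhill half, with saddle points at a median of 59%; the other half at 59%: within a point of each other: in this class the two halves do not part; this step is of the more downhill half. Beside two other classes computed alike, from the most downhill on, each with its median reaction energy and the median of how far the bonds have come at its saddle points: 3,848 steps of the kind a Diels-Alder reaction: -34.9 kcal/mol, 35%; this step's own class, 142 steps: -14.7 kcal/mol, 59%; 58 steps of the kind a 1,5-electrocyclisation of a vinyldiazo compound to a 3H-pyrazole: -2.4 kcal/mol, 41%. Of every 100 steps of this step's class 0 have the bond in C6-C1's place further along at the saddle point, 98 the one in C7-O5's place, and in 2 the two are level or no call can be made; in this step C7-O5 is the further along. Within 2 points of the median of this step's class: there lie eight of ten or more of its steps, and so much a next step of the class has to allow for. On the same geometries the more reliable ωB97M-V/def2-TZVP gives this step a barrier of 44.1 kcal/mol. At ωB97M-V/def2-TZVP the median reaction energy for the 1,5-electrocyclisation of a vinyldiazo compound to a 3H-pyrazole would be about -9 kcal/mol in place of -2.4 kcal/mol.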